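The question is which bonds change when the two species below react, how high the barrier is and in what sequence the bonds change.

The reactant end of the path holds two species, and the reaction as drawn is `C/[N:8]=[NH+:7]\[CH-:5]N.[H]/N=[CH:3]\[CH3:4]>>[H]/N=[CH:3]\[N:8](C)[NH:7][CH:5](N)[CH3:4]`. In `C/[N:8]=[NH+:7]\[CH-:5]N`, N8 carries a methyl group and is doubly bonded to N7; N7 bears one hydrogen and a positive formal charge, and it is joined to C5, which bears one hydrogen, an amino group and a negative formal charge. In `[H]/N=[CH:3]\[CH3:4]`, C3 is doubly bonded to a nitrogen that bears hydrogen, and it carries one hydrogen and the methyl carbon C4. The drawn product, `[H]/N=[CH:3]\[N:8](C)[NH:7][CH:5]([CH3:4])N`, is a chain: C3 is bonded to N8, N8 to N7, N7 to C5, and C5 to C4, with the methyl group still on N8, the amino group still on C5, and no formal charge anywhere. Reading the two sides against each other, two bonds form and one breaks: C5-C4 forms, N8-C3 forms and C4-C3 breaks. So the methyl carbon C4 leaves C3 and ends on C5, while C3 takes up N8. C5-N7 is drawn as a single bond on both sides.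

Throughout, energies are given in electronic energy at B3LYP-D3(BJ)/def2-SVP in the gas phase, unless something else is named, and a barrier is counted from the complex of the two partners. Also, the bond orders are of Wiberg's kind, in the IAO basis.

Look at N8, C3, C4 and C5 along the path: 51% into the stretch of the path in which the bonds change, the electronic energy at B3LYP-D3(BJ)/def2-SVP in the gas phase stands at 58.6 kcal/mol above the complex of the two partners; C5-C4 is 2.63 Å long (bond order 0.13), N8-C3 is 1.54 Å long (0.83), C4-C3 is 1.89 Å long (0.70). Where does the transition state lie on this path? The transition state comes at 57% of the stretch of the path in which the bonds change, and the three forming and breaking bonds have made 50% of their change in bond order at the transition state, on average: by that measure (under 40% early, over 60% late) it is central; where it lies on the way, in per cent of the stretch, is another measure. How high is the barrier? The calculation gives a barrier in electronic energy above the complex of the two partners at B3LYP-D3(BJ)/def2-SVP in the gas phase that comes to 60.8 kcal/mol. Beside it stands a barrier in electronic energy above the complex of the two partners at ωB97M-V/def2-TZVP//B3LYP-D3(BJ)/def2-SVP in the gas phase that comes to 61.8 kcal/mol.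

Do the three bonds change together or one after the other? Along the path N8-C3 changes before C4-C3, and along the path C5-C4 lags behind N8-C3. On the stretch itself, N8-C3 reaches half of its change at 29% of the stretch of the path in which the bonds change; C4-C3 reaches half of its change at 58% of that stretch; C5-C4 reaches half of its change at 70% of that stretch. The path runs in one stage.

Now N8, C3, C4 and C5 once more, at the close of the stretch: 100% into the stretch of the path in which the bonds change, the electronic energy at B3LYP-D3(BJ)/def2-SVP in the gas phase stands at 8.5 kcal/mol above the complex of the two partners; C5-C4 is 1.92 Å long (bond order 0.88), N8-C3 is 1.39 Å long (1.13), C4-C3 is 2.62 Å long (0.01). At 100% of that stretch the path is not yet at its end: the energy there lies 44.8 kcal/mol above the minimum at the product end of the path. For the whole step the calculation finds a reaction energy in electronic energy between the minima at the two ends of the path at B3LYP-D3(BJ)/def2-SVP in the gas phase that comes to -36.3 kcal/mol.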